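How high is the barrier for this step on nickel? An exam answer starts from the drawing and only then turns to the energies. The step to judge is this: `[Ni:2](<-[C:1]1N(C)C(=C(N1C)C)C)([Br:6])[CH2:5][CH2:4]c1sc(S(=O)(N[C@@H]2[C@H]3CCCC[C@@H]2CC3)=O)cc1>>[NiH:2]<-1([Br:6])(<-[C:1]2N(C(=C(N2C)C)C)C)<-[CH2:5]=[CH:4]1c1sc(S(=O)(N[C@H]2[C@@H]3CCCC[C@H]2CC3)=O)cc1`. The step is the loss of a beta hydrogen from a nickel alkyl to the metal. At the start Ni2 carries a tetramethyl imidazolylidene carbene and bromide. Energies and coordinates stem from a neural network potential, OrbMol v2.

Now the drawing in detail. In the carbene ring, C1 sits between the ring nitrogens, and each nitrogen bears a methyl group, as does each remaining ring carbon. The alkyl chain runs from Ni2 through C5 to C4. C4 carries a thiophene ring, and the other carbon beside sulfur in that ring bears a sulfonamide, whose nitrogen holds a bridged saturated ring system. The thiophene, the sulfonamide and the bridged ring system keep their connections from start to end, as do Br6 and the carbene on Ni2. By the drawing, Ni2-H4 forms while C4-H4 breaks; C4 joins Ni2 as part of the bound alkene.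

The drawing leaves some questions open. Does the start hold a contact that the page omits? At the start H4 and C4 are held by Ni2 in an agostic contact that is not drawn. What lies opposite what on the metal? On Ni2, C5 lies opposite C1 at the start and the former H4 opposite Br6 at the end; forms with the ligands rearranged were not computed. Which spin state applies? The complex was taken as a singlet throughout.

How does the hydrogen travel across the three points? Ni2-H4 is 1.62 Å before the step, 1.45 Å at the transition state and 1.44 Å after the step. Before the step C4-H4 measures 1.22 Å, and before the step Ni2-C4 measures 2.11 Å. No length is given for C4-H4 in the transition structure, where the method is less certain. What happens to the carbon chain and to the other ligands meanwhile? At the transition state C5-C4 stands at 1.40 Å; it is 1.48 Å before the step and 1.36 Å after the step. Before the step Ni2-C5 is 1.89 Å, at the transition state 2.00 Å. At the saddle point Ni2-C1 reads 1.90 Å; it is 1.96 Å before the step and 1.86 Å after the step. Before the step Ni2-Br6 is 2.30 Å, at the saddle point 2.36 Å, after the step 2.39 Å. At the transition state the angle C1-Ni2-H4 comes to 85°; it is 90° before the step and 76° after the step.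

That leaves the energies, and the answer to the opening question. OrbMol v2 aims to copy ωB97M-V/def2-TZVPD; a small network taught at this level on similar steps corrected its electronic energies. Electronic energies contain no zero-point energy, while a hydrogen moves in this step. Gas-phase electronic energy is meant, measured from the starting minimum. The step passes over a barrier that comes to 2.4 kcal/mol. The path started from one initial conformer. The end lies at 0.6 kcal/mol against the start, which counts as level. In one direction, forward or back, the barrier is near the method's error.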